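`CC(C)/[CH:2]=[S+:8]/[O-:3].c1cc([C:4]#[CH:1])co1>>CC(C)[C@@H:2]1[S:8][O:3][CH:1]=[C:4]1c1ccoc1`

`CC(C)/[CH:2]=[S+:8]/[O-:3].C[C:4]#[CH:1]>>CC(C)[C@@H:2]1[S:8][O:3][CH:1]=[C:4]1C`

One class holds both reactions shown: taken from left to right as drawn, either one is a 1,3-dipolar cycloaddition of a sulfine (a thiocarbonyl oxide) to an alkyne.

One group is swapped between the two drawings: the 3-furyl member has a 3-furyl group on C4 where the methyl member has a methyl group. On the left-hand side of each reaction stand two molecules. One is the same sulfine in both members, with an isopropyl group on C2 and with O3 on S8; S8 carries a positive formal charge and O3 a negative one. The other is a terminal alkyne, with C1 as its end carbon and C4 as the carbon holding the swapped group. On the right-hand side of each reaction stands one molecule, built on a five-membered ring of C2, S8, O3, C1 and C4. Two bonds form in both members: C2-C4 and O3-C1. C2-S8 drops to a single bond, and C4-C1, a triple bond on the left, is a double bond on the right. The formal charges on S8 and O3 are gone. The swapped group sits directly on C4, an atom whose bonds change. On the left C4 is an alkyne carbon; on the right it is a ring carbon, joined to C2 and C1.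

Which member has the lower, that is the more negative, reaction energy is said only for differences above 1.0 kcal/mol; one definition serves both members: right-hand side less left-hand side, taken between the separate, relaxed molecules of the two sides; what is compared throughout is the electronic reaction energy in the gas phase; at neither level is a structure relaxed again: reactants and products stand as optimised at B3LYP-D3(BJ)/def2-SVP.

The 3-furyl member's reaction energy at B3LYP-D3(BJ)/def2-SVP amounts to -66.0 kcal/mol, the methyl member's to -64.0 kcal/mol; the 3-furyl member's reaction energy is the lower of the two, by 2.0 kcal/mol.

The 3-furyl member has a reaction energy of -46.3 kcal/mol at B3LYP-D3(BJ)/def2-TZVP, the methyl member one of -44.7 kcal/mol: a difference of 1.6 kcal/mol, and the 3-furyl member lies lower.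

Run the methyl member's reaction forwards and the 3-furyl member's backwards, on paper: the energy of that exchange is the methyl member's reaction energy less the 3-furyl member's.

As the level changes, the 3-furyl member's reaction energy shifts by +19.7 kcal/mol, the methyl member's by +19.3 kcal/mol; the difference between the two changes by 0.4 kcal/mol, from +2.0 kcal/mol to +1.6 kcal/mol.

The count for this class covers 566 pairs built from 461 reactions: a pair's difference changes by a median of 0.6 kcal/mol, against 18.9 kcal/mol for a reaction energy alone, both as sizes; in eight pairs out of ten the change is 1.3 kcal/mol or less; a lower member can be named at B3LYP-D3(BJ)/def2-SVP in 435 pairs: at B3LYP-D3(BJ)/def2-TZVP the same member is lower in 389, the other in none, and the call is too close in 46; that count includes this pair.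

If the pair is a new one of this class, estimate the difference at B3LYP-D3(BJ)/def2-TZVP by the one at B3LYP-D3(BJ)/def2-SVP; eight times out of ten the two lie within 1.3 kcal/mol; of the 435 ranked pairs the ranking survives in 389; one reaction energy alone shifts by 18.9 kcal/mol in the median, at least double the 0.6 kcal/mol of a difference; the counts compare one setting with the other and give no verdict on either level.

For this pair the rule is off by 0.4 kcal/mol, a miss within the 1.3 kcal/mol that covers eight pairs in ten; the ranking is the same both times: the 3-furyl member lies lower at B3LYP-D3(BJ)/def2-SVP and at B3LYP-D3(BJ)/def2-TZVP.

How often such an estimate holds was counted on some computed cases of the class; for further cases it may hold less often.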